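`O=C1CC[N+:3](=[CH2:8])[N-:1]1.CC/[CH:7]=[N:5]/C`

The ring in which the bonds change holds five atoms, C8, N3, N1, N5 and C7, and it arises in the step `O=C1CC[N+:3](=[CH2:8])[N-:1]1.CC/[CH:7]=[N:5]/C>>CC[C@H:7]1[CH2:8][N:3]2CCC(=O)[N:1]2[N:5]1C`. The step drawn here, read from left to right, is a 1,3-dipolar cycloaddition of an azomethine imine to an imine. This way round is one of two ways in which these two partners could add; calculation alone does not settle which way such partners take in an experiment. Of the two molecules, partner A is `[CH2:8]=[N+:3]1CCC(=O)[N-:1]1`, which bears N1, N3 and C8, and partner B is `CC/[CH:7]=[N:5]/C`, which bears N5 and C7.

In partner A, N3 carries the formal positive charge and a double bond to the methylene end C8. N1, the formal negative end, is bonded to the carbonyl carbon of a five-membered ring. In partner B, C7 bears the ethyl group and a double bond to N5, which bears the methyl group. Two bonds must form, C8-C7 and N1-N5. C8-N3 drops to a single bond, and C7-N5 drops to a single bond. N3-N1 is drawn single on both sides. Do the two new bonds advance alike, and where on the path does the saddle point lie?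

The optimised endo transition state has lengths of 1.94 Å for C8-C7 and 2.26 Å for N1-N5 at the transition state. For the electronic picture, bond orders are Wiberg bond orders in the IAO basis and charges are IAO charges, at B3LYP-D3(BJ)/def2-SVP. C8-C7 is further along than N1-N5 at the transition state. In the calculation, C8-C7 has made 55% of its change in bond order at the transition state, while N1-N5 has made 27% of its change in bond order. The three bonds of the dipole and the imine that lose order appear as C8-N3 with a bond order of 1.26, C7-N5 with a bond order of 1.43 and N3-N1 with a bond order of 1.27. As for its place on the path, this is a central transition state, and on average the two forming bonds stand at 41% of their change in bond order at the transition state.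

How high is this point? For the energies, the level is ωB97X-D/def2-SVP//B3LYP-D3(BJ)/def2-SVP in the gas phase, the energies are given in electronic energy with zero-point energy and a barrier is counted from the separated molecules, unless something else is named. The calculation gives a barrier of 16.9 kcal/mol above the separated molecules, in electronic energy with zero-point energy at ωB97X-D/def2-SVP//B3LYP-D3(BJ)/def2-SVP in the gas phase. What does it cost to bend each partner into shape? Here the electronic distortion energy of partner B at B3LYP-D3(BJ)/def2-SVP in the gas phase, 17.0 kcal/mol, is smaller than that of partner A, 18.7 kcal/mol. The balance of this cost against the attraction between the partners is direct: the 18.7 kcal/mol of electronic energy to distort partner A, the 17.0 kcal/mol of electronic energy to distort partner B and the electronic interaction energy of -21.8 kcal/mol between them add up to the barrier of 13.9 kcal/mol in electronic energy above the separated molecules at B3LYP-D3(BJ)/def2-SVP in the gas phase.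

Which pairing of frontier orbitals lies closer? In the calculation, the gap from the HOMO of partner B to the LUMO of partner A at B3LYP-D3(BJ)/def2-SVP, 5.0 eV, is smaller than the gap from the HOMO of partner A to the LUMO of partner B at B3LYP-D3(BJ)/def2-SVP, 6.2 eV.

Where does the step end? The product has C8-C7 at 1.55 Å at the product end of the path and N1-N5 at 1.38 Å. The path closes with a reaction energy of -19.5 kcal/mol between the separate, relaxed molecules of the two sides, in electronic energy with zero-point energy at ωB97X-D/def2-SVP//B3LYP-D3(BJ)/def2-SVP in the gas phase. For steps of this kind the more reliable ωB97M-V/def2-TZVP puts the reaction energy about 7 kcal/mol higher than ωB97X-D/def2-SVP does, which would make it about -12 kcal/mol with zero-point energy for this step. On the same geometries ωB97M-V/def2-TZVP puts this step's barrier 4.3 kcal/mol higher than ωB97X-D/def2-SVP does.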